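Read the reactant `N=[C:6]=[N:1][CH2:8]O` as it is drawn. C6 is the middle carbon of a cumulated unit, doubly bonded to N1 on one side and to an imine-type nitrogen that bears a hydrogen on the other. N1 carries C8, a saturated carbon that bears a hydroxyl group and two hydrogens, one of which is H8. C8 and C6 are both neighbours of N1 and have no bond to each other.

From this one molecule two channels fork, and both take H8 away from C8. In channel 1, `N=[C:6]=[N:1][CH2:8]O>>[H]/N=[CH:6]\[N:1]=[CH:8]\O`, C8-H8 breaks and C6-H8 forms. As drawn, C8-N1 rises to a double bond and N1-C6 drops to a single bond. The product `[H]/N=C\N=C\O` is an open chain. In channel 2, `N=[C:6]=[N:1][CH2:8]O>>[H]/N=[C:6]1/[NH:1][CH:8]1O`, C8-H8 breaks again, N1-H8 forms and C8-C6 forms. N1-C6 drops to a single bond. The product `[H]/N=[C:6]1/[NH:1][CH:8]1O` is a three-membered ring made of N1, C6 and C8, with the imine group outside it. In each channel the reacting atoms form a ring of four atoms at the transition state.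

What would one expect from the drawings alone? The forecaster reasoned that in channel 1 the double bond at N1 would only be shifted outward, not destroyed. It thought that the hydroxyl group on C8 would help the carbon that gives up its hydrogen, and that the open, conjugated product would carry no penalty of its own. For channel 2 the forecaster argued that three demands would have to be met at once: the hydrogen handed to the neighbouring nitrogen, a carbon-carbon bond made, and the linear cumulated unit bent into a small ring. It reasoned that the transition state would have to bear a good part of the burden of that small ring, and that the hydroxyl group would do little to help there. The forecaster expected that channel 1 would have the clearly lower barrier.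

A word on the energies: barriers are counted from the reactant as the data set optimised it on its own; unless something else is named they are given in electronic energy, in the gas phase, at B3LYP-D3/TZVP. The energies are the RGD1 data set's own, at B3LYP-D3/TZVP; the set assigned each saddle point to its reaction with a trained classifier and reports no path followed from any of them at a DFT level; bond orders and charges are ours, at B3LYP-D3(BJ)/def2-SVP on the data set's geometries. On which channel lies below the other, the blind forecast that channel 1 would have the lower barrier holds: the barrier in electronic energy at B3LYP-D3/TZVP in the gas phase (above the reactant as the data set optimised it on its own) on channel 1, 66.1 kcal/mol, is lower than that on channel 2, 83.1 kcal/mol. As for the size of the gap, the blind forecast of 12.0 kcal/mol for the gap by which channel 1 would lie below the other, both barriers taken in electronic energy at B3LYP-D3/TZVP in the gas phase (above the reactant as the data set optimised it on its own), came out 5.0 kcal/mol too small.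

Set side by side, channel 1 has the lower barrier of the two channels told here, and the barrier in electronic energy at B3LYP-D3/TZVP in the gas phase (above the reactant as the data set optimised it on its own) of channel 2 lies 17.0 kcal/mol above that of channel 1. The two product sides differ as well: the reaction energy in electronic energy at B3LYP-D3/TZVP in the gas phase (between the molecules of the two sides, each as the data set optimised it on its own) on channel 2, 29.3 kcal/mol, is higher than that on channel 1, -1.3 kcal/mol.

Now to what the two saddle points look like. For this, the bond orders are of Wiberg's kind, in the IAO basis and the charges are IAO charges, at B3LYP-D3(BJ)/def2-SVP on the data set's geometries. In the hydrogen shift, C6-H8 has made 48% of its change in bond order at the transition state of channel 1, and C8-H8 has made 60% of its change in bond order. In the ring closure, C8-C6 has made 88% of its change in bond order at the transition state of channel 2, while N1-H8 has made 33% of its change in bond order and C8-H8 has made 38% of its change in bond order. Comparing the new skeleton bond with the bond to nitrogen, at the transition state of channel 2, N1-H8 is less advanced than C8-C6. Against the bond that breaks, at the transition state of channel 2, C8-C6 is further along than C8-H8. On the overall position, the transition state is central in both channels.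

The charges show how the migrating hydrogen and its carbon are set up in each case. The computed picture has a charge of 0.05 e on H8 at the transition state of channel 1 and a charge of 0.27 e on C8. The other saddle point has a charge of 0.26 e on H8 at the transition state of channel 2, a charge of 0.01 e on C8 and a charge of -0.31 e on N1. For the central carbon of the cumulated unit, the charge on C6 at the transition state of channel 1, 0.28 e, and that at the transition state of channel 2, 0.26 e, are about the same.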